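How far has each of the four changing bonds come at the saddle point when propene takes both a hydrogen and an ethyl group from a diol?

The reactants are `C[CH:5]=[CH2:4]` and `C[CH2:9][CH:3](CO)[OH:7]`. The products are `OC[CH:3]=[O:7]` and `C[CH:5]([CH3:4])[CH2:9]C`. Reading the two sides against each other, the hydroxyl hydrogen H7 is given up by O7 and taken by the terminal alkene carbon C4, so H7-O7 breaks and C4-H7 forms. The ethyl group, attached through C9, is given up by the carbinol carbon C3 and taken by the inner alkene carbon C5, so C9-C3 breaks and C5-C9 forms. What remains of the diol is an aldehyde: C3-O7 rises to a double bond. In the alkene, C5-C4 drops to a single bond. The six reacting atoms C4, H7, O7, C3, C9 and C5 close a ring at the transition state. C5 carries a methyl group, and C3 carries a hydroxymethyl group.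

Bond orders (Wiberg, IAO basis) and IAO charges are ours, at B3LYP-D3(BJ)/def2-SVP on the geometries of the RGD1 data set. The saddle point and the energies are that set's own: electronic energies at B3LYP-D3/TZVP in the gas phase, each side as the set optimised it, each molecule on its own. The set assigned the saddle point to this reaction with a trained classifier, and it reports no path followed from it at a DFT level.

What do the distances in that ring look like? The optimised saddle point has lengths of 1.20 Å for C4-H7 and 2.57 Å for C5-C9 and 1.44 Å for H7-O7 and 2.19 Å for C9-C3 at the transition state. The two new bonds go to neighbouring carbons of the alkene, and the question is which of them has changed further. On the bond orders, C4-H7 has made 64% of its change in bond order, and C5-C9 has made 36% of its change in bond order. In the calculation, at the transition state, C4-H7 is further along than C5-C9. For the two carbon-carbon bonds at C9, C9-C3 is further along than C5-C9 at the transition state. Over the whole ring, the four forming and breaking bonds have made 57% of their change in bond order on average at the transition state, and the transition state is central.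

How high is the climb? The computed result is a barrier above the separate reactants that comes to 79.0 kcal/mol. The two sides compare with a -12.4 kcal/mol reaction energy. For the way back, the calculation finds a reverse barrier above the separate products that comes to 91.4 kcal/mol. A second calculation, at the more reliable ωB97M-V/def2-TZVP//B3LYP-D3(BJ)/def2-SVP and with each molecule at its lowest located minimum, gives this step a forward barrier of 90.1 kcal/mol.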